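`N#C[C:5]1=[C:1](c2ccc([N+](=O)[O-])cc2)[C@H:2]2O[C@@H:9]1[CH:6]=[CH:4]2>>N#C[C:5]#[C:1]c1ccc([N+](=O)[O-])cc1.o1[cH:2][cH:4][cH:6][cH:9]1`

`N#C[C:5]1=[C:1](c2ccccc2Cl)[C@H:2]2O[C@@H:9]1[CH:6]=[CH:4]2>>N#C[C:5]#[C:1]c1ccccc1Cl.o1[cH:2][cH:4][cH:6][cH:9]1`

Taken from left to right as drawn, each of the two reactions is a retro-Diels-Alder loss of an alkyne from a 7-oxanorbornadiene to a furan.

The 4-nitrophenyl member and the 2-chlorophenyl member share one skeleton on the left-hand side: a six-membered carbocycle of C1, C2, C4, C6, C9 and C5, bridged between C2 and C9 by an oxygen atom, with double bonds C5-C1 and C4-C6 and a cyano group on C5. On the right-hand side of each reaction stand two separate molecules. One is furan, whose five-membered ring holds the oxygen atom with C2, C4, C6 and C9. The other is an alkyne with the cyano group on C5 and the aryl group on C1. The change of bonds is the same in both members. C2-C1 and C9-C5 break, which separates the two molecules. C5-C1 rises to a triple bond, C2-C4 and C6-C9 rise to double bonds, and C4-C6 drops to a single bond. The one group that is changed is the aryl group on C1. In the 4-nitrophenyl member, a nitro group stands on the ring carbon opposite the carbon bonded to C1. In the 2-chlorophenyl member, a chlorine atom stands on the ring carbon adjacent to the carbon bonded to C1. On both sides of each reaction the aryl group sits directly on C1, an atom whose bonds change, and the nitro group or chlorine atom stands further off on that ring.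

The structures of reactants and products were optimised once, at B3LYP-D3(BJ)/def2-SVP, and both levels use them; reaction energies are ranked with their signs, the more negative being the lower, and not ranked at 1.0 kcal/mol or less apart; gas phase and electronic energy are common to the four reaction energies; both reaction energies are defined alike: the difference between the separate, relaxed molecules of the two sides, with the left-hand side subtracted.

At B3LYP-D3(BJ)/def2-SVP the reaction energy of the 4-nitrophenyl member is 14.4 kcal/mol and that of the 2-chlorophenyl member 13.5 kcal/mol; with a difference of 0.9 kcal/mol no lower member is named.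

For the reaction energy at B3LYP-D3(BJ)/def2-TZVP the calculation returns 10.7 kcal/mol for the 4-nitrophenyl member and 9.0 kcal/mol for the 2-chlorophenyl member, so that the 2-chlorophenyl member lies 1.7 kcal/mol lower.

Subtracting the 4-nitrophenyl member's reaction energy from the 2-chlorophenyl member's gives the energy of a formal exchange: the 2-chlorophenyl member's reaction forwards, the 4-nitrophenyl member's backwards.

Putting B3LYP-D3(BJ)/def2-TZVP in place of B3LYP-D3(BJ)/def2-SVP shifts the 4-nitrophenyl member's reaction energy by -3.7 kcal/mol and the 2-chlorophenyl member's by -4.5 kcal/mol; that takes the difference from -0.9 kcal/mol to -1.7 kcal/mol: a change of 0.8 kcal/mol.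

From 157 reactions of this class 202 pairs were formed and counted: by size, reaction energies shift by 4.6 kcal/mol in the median and differences change by 0.3 kcal/mol; eight in ten differences change by no more than 0.9 kcal/mol; ranking is possible at B3LYP-D3(BJ)/def2-SVP for 108 pairs: at B3LYP-D3(BJ)/def2-TZVP the ranking comes out the same in 97, opposite in none, too close to call in 11; the pairs counted for the class include this pair.

For a pair of the class that was not counted, the difference at B3LYP-D3(BJ)/def2-SVP is kept as the estimate at B3LYP-D3(BJ)/def2-TZVP, with 0.9 kcal/mol either way covering eight cases out of ten; of the 108 ranked pairs the ranking survives in 97; for a single reaction energy the median shift is 4.6 kcal/mol: at least twice a difference's 0.3 kcal/mol; what is measured is the change of level, not the error of either level.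

In this pair the difference changes by 0.8 kcal/mol, within the rule's 0.9 kcal/mol; at B3LYP-D3(BJ)/def2-SVP no lower member can be named, while at B3LYP-D3(BJ)/def2-TZVP the 2-chlorophenyl member lies lower.

How often such an estimate holds was counted on some computed cases of the class; for further cases it may hold less often.

B3LYP-D3(BJ)/def2-TZVP puts the reaction energies too low: on the same geometries ωB97M-V/def2-TZVP gives +18.5 kcal/mol for the 4-nitrophenyl member and +17.7 kcal/mol for the 2-chlorophenyl member.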